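Exam question: trace the step `CC(C)(C)[N+:8](=[CH2:6])[O-:3].c1coc([C:9]#[CH:7])n1>>CC(C)(C)[N:8]1[CH2:6][CH:7]=[C:9](c2ncco2)[O:3]1` from its reactant end to its product end.

At the reactant end stand two separate molecules. The molecule `[CH2:6]=[N+:8]([O-:3])C(C)(C)C` has a tert-butyl group on N8, and N8 bears a formal positive charge. N8 is double-bonded to the methylene carbon C6 and single-bonded to O3, which bears the formal negative charge. The molecule `[CH:7]#[C:9]c1ncco1` has a triple bond between C7, which carries one hydrogen, and C9. C9 is attached to a five-membered ring that holds one oxygen and one nitrogen.

As drawn, from left to right, this step is a 1,3-dipolar cycloaddition of a nitrone to an alkyne.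

On the other side stands `CC(C)(C)[N:8]1[CH2:6][CH:7]=[C:9](c2ncco2)[O:3]1`, with no formal charges. Here N8 is bonded to the tert-butyl group, to C6 and to O3. C6 is bonded to C7, and O3 to C9, so N8, C6, C7, C9 and O3 close a new five-membered ring. Two bonds form, C6-C7 and O3-C9. C6-N8 drops to a single bond. C7-C9 is drawn triple on the left of the arrow and double on the right.

Three things stay open: the place of the transition state on the path, the height of its barrier, and the order in which the new bonds change.

What follows is electronic energy at B3LYP-D3(BJ)/def2-SVP in the gas phase, with each barrier counted from the complex of the two partners, wherever nothing else is named. Likewise, bond orders are Wiberg bond orders in the IAO basis and charges are IAO charges.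

Take the pairs C6-C7 and O3-C9 on the computed path: 2% of the way along the stretch of the path in which the bonds change, the electronic energy at B3LYP-D3(BJ)/def2-SVP in the gas phase lies 5.1 kcal/mol above the complex of the two partners; C6-C7 measures 2.59 Å (bond order 0.08), O3-C9 measures 2.57 Å (0.05).

Where does the transition state lie? The transition state is reached at 34% of the stretch of the path in which the bonds change. Which of the two new bonds has come further there? C6-C7 is further along than O3-C9 at the transition state. How far have the two forming bonds come on average? The two forming bonds have made 30% of their change in bond order at the transition state, on average: by that measure (under 40% early, over 60% late) it is early; where it lies on the way, in per cent of the stretch, is another measure.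

How high does the transition state stand? The climb to it is a barrier that comes to 11.9 kcal/mol above the complex of the two partners, in electronic energy at B3LYP-D3(BJ)/def2-SVP in the gas phase. The same climb appears as a barrier that comes to 16.3 kcal/mol above the complex of the two partners, in electronic energy at ωB97M-V/def2-TZVP//B3LYP-D3(BJ)/def2-SVP in the gas phase.

Do the two new bonds change together or one after the other? Along the path C6-C7 changes before O3-C9. In numbers, C6-C7 reaches half of its change at 39% of the stretch of the path in which the bonds change, and O3-C9 reaches half of its change at 67% of that stretch. Along the path the bonds change in one stage.

Looking again at C6-C7 and O3-C9: 96% of the way along the stretch of the path in which the bonds change, the electronic energy at B3LYP-D3(BJ)/def2-SVP in the gas phase lies 28.8 kcal/mol below the complex of the two partners; C6-C7 measures 1.53 Å (bond order 0.99), O3-C9 measures 1.48 Å (0.94).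

The path goes on beyond the point at 96% of that stretch: the energy there is still 15.1 kcal/mol above the minimum at the product end of the path. The step has a -43.9 kcal/mol reaction energy between the minima at the two ends of the path, in electronic energy at B3LYP-D3(BJ)/def2-SVP in the gas phase.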